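The forecaster in this case could see the structures, the level, the medium and the list of bonds that change; it could see no energy, length or bond order from the calculation. The step as drawn is `C=[C:9]=[C:1](C)C[N:4](C)[C:5](C)=O>>C=[C:9]([C:5](C)=O)[C@@:1]1(C)C[N:4]1C`.

Read from the left, C9 is the central carbon of an allene, joined by double bonds to a terminal methylene and to C1. C1 carries a methyl group and a methylene carbon that leads to N4. N4 carries a methyl group and the acetyl group, whose carbonyl carbon is C5. On the right, C1, that methylene carbon and N4 make up a three-membered ring, and C9 holds the acetyl group beside its terminal methylene. Two bonds form, C5-C9 and N4-C1. N4-C5 breaks, and C1-C9 drops to a single bond. The acetyl group thus passes from N4 to C9.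

The forecaster pictured the lone pair of N4 pushing into the allene and sending electron density out to C9. It reasoned that C9 would then capture the departing acyl carbon. The forecaster expected several costs to weigh on the barrier: the amide stabilisation would be given up, a three-membered ring would be created, and the small twisted array would give poor overlap. The forecaster argued that the product would lose that stabilisation and gain the ring, so the step should be uphill. The forecaster inferred that the transition state should look like the product and should be late. It expected N4-C5 to be stretched but still present and C5-C9 to be long but clearly forming.

Unless something else is named, an energy here is an electronic energy at ωB97M-V/def2-TZVP on geometries from B3LYP-D3(BJ)/def2-SVP in the gas phase, and a barrier is counted from the minimum at the reactant end of the path. The height of the step is the next question. Keeping the structures of the saddle point and of the minima on both sides as B3LYP-D3(BJ)/def2-SVP gave them, the barrier in electronic energy above the minimum at the reactant end of the path in the gas phase is 63.5 kcal/mol at B3LYP-D3(BJ)/def2-SVP, 68.5 kcal/mol at M06-2X/def2-TZVP and 65.8 kcal/mol at ωB97M-V/def2-TZVP. The blind forecast of 42.0 kcal/mol for the barrier in electronic energy above the minimum at the reactant end of the path at ωB97M-V/def2-TZVP//B3LYP-D3(BJ)/def2-SVP in the gas phase lies 23.8 kcal/mol under the calculated value.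

The geometry of the saddle point comes next, beginning with the new bond at C9. The optimised structures have C5-C9 at 1.52 Å at the product end of the path and C5-C9 at 1.70 Å at the transition state. The forecast of 2.20 Å for C5-C9 is 0.50 Å longer than the calculated value. The amide bond being given up runs from N4-C5 at 1.38 Å at the reactant end of the path to N4-C5 at 1.59 Å at the transition state. The forecast of 1.90 Å for N4-C5 is 0.31 Å longer than the calculated value. The bond that closes the ring stands at N4-C1 at 1.97 Å, and the path ends with N4-C1 at 1.47 Å at the product end of the path.

The charges are IAO charges and the bond orders are of Wiberg's kind, in the IAO basis, at B3LYP-D3(BJ)/def2-SVP. The saddle point carries a bond order of 0.69 for C5-C9 at the transition state, a bond order of 0.37 for N4-C1 and a bond order of 0.75 for N4-C5. The drawn double bond between C1 and C9 shows a bond order of 1.24 for C1-C9. Along the path, C5-C9 has covered 72% of the way to its product bond order, and N4-C5 has covered 37% of the way to its product bond order. For the ring closure, N4-C1 has covered 39% of the way to its product bond order. Over the step as a whole, the three forming and breaking bonds have made 49% of their change in bond order on average. As to its position on the path, the blind forecast that the transition state would be late does not hold: this is a central transition state.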